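`C/[CH:1]=[N+:2](/C)[O-:5].NC(=O)[CH:8]=[CH2:7]>>C[C@H:1]1[N:2](C)[O:5][C@@H:8](C(N)=O)[CH2:7]1`

`C=C/[CH:1]=[N+:2](/C)[O-:5].NC(=O)[CH:8]=[CH2:7]>>C=C[C@@H:1]1[N:2](C)[O:5][C@H:8](C(N)=O)[CH2:7]1`

Taken from left to right as drawn, the one reaction is a 1,3-dipolar cycloaddition of a nitrone to an alkene and so is the other.

Both reactions use the same alkene, with a carbamoyl group on C8 and a methylene end at C7, and both use a nitrone built on the same three-atom stretch of C1, N2 and O5, with a methyl group on N2. The left-hand side of each reaction is these two separate molecules, the nitrone carrying a formal plus charge on N2 and a formal minus charge on O5. The right-hand side of each is one molecule, a five-membered ring running C1, N2, O5, C8, C7, with the formal charges gone. Reading across, two bonds form: C1-C7 and O5-C8. C1-N2 drops to a single bond, and C7-C8 drops to a single bond. The one change from member to member is the group on C1: a methyl group in the methyl member, a vinyl group in the vinyl member. That group sits directly on an atom whose bonds change. On the left-hand side, C1 is the carbon double-bonded to N2. On the right-hand side, C1 is a ring carbon, and the group stands right beside the new C1-C7 bond.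

The same structures, those optimised at B3LYP-D3(BJ)/def2-SVP, are used at both levels; the reaction energies compared are electronic ones, for the gas phase; lower means more negative or less positive, and a lower member is named only where the two differ by more than 1.0 kcal/mol; a reaction energy is, for both members, the difference between the separate, relaxed molecules of the two sides, left-hand side subtracted from right-hand side.

The methyl member has a reaction energy of -34.3 kcal/mol at M06-2X/def2-TZVP, the vinyl member one of -30.0 kcal/mol; the two differ by 4.3 kcal/mol, with the methyl member the lower.

The methyl member's reaction energy at ωB97M-V/def2-TZVP amounts to -35.9 kcal/mol, the vinyl member's to -32.0 kcal/mol; the difference comes to 3.9 kcal/mol, and the lower value belongs to the methyl member.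

The difference, the vinyl member's reaction energy less the methyl member's, is itself a reaction energy: that of a formal exchange, the vinyl member's reaction run forwards and the methyl member's run backwards.

The shifts from M06-2X/def2-TZVP to ωB97M-V/def2-TZVP are -1.6 kcal/mol (the methyl member) and -2.0 kcal/mol (the vinyl member): the difference goes from +4.3 kcal/mol to +3.9 kcal/mol, a change of 0.4 kcal/mol.

The count for this class covers 278 pairs built from 342 reactions: the median sizes are 1.5 kcal/mol for the shift of a reaction energy and 0.4 kcal/mol for the change of a difference; in eight pairs out of ten the change stays at 0.6 kcal/mol or less; 182 pairs can be ranked at M06-2X/def2-TZVP, and at ωB97M-V/def2-TZVP the ranking is unchanged in 168, reversed in none and lost, as too close, in 14; this pair was itself counted.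

For one more pair from the class, take the difference as it stands at M06-2X/def2-TZVP and use that value at ωB97M-V/def2-TZVP: eight pairs out of ten stay within 0.6 kcal/mol; in 168 of the 182 ranked pairs the lower member stays the same; single reaction energies are shifted at least twice as much, 1.5 kcal/mol against 0.4 kcal/mol in the median; the accuracy of either level is not what these counts test.

This pair's own difference changes by 0.4 kcal/mol between the two settings, within the rule's 0.6 kcal/mol; the ranking is the same both times: the methyl member lies lower at M06-2X/def2-TZVP and at ωB97M-V/def2-TZVP.

How often such an estimate holds was counted on some computed cases of the class; for further cases it may hold less often.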